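The question: when `[CH2-][N+]#CC` adds across the double bond of `C=COC(=O)OC`, how high is the barrier on each of the two possible orientations, and how do the two transition states compare?

Begin with the drawn structures. In `C[C:4]#[N+:8][CH2-:9]` the methyl group sits on C4, C4 is joined to N8, and N8 carries the methylene end C9. N8 bears the formal positive charge and C9 the formal negative one. In `COC(=O)O[CH:2]=[CH2:1]` the oxygen of the methyl carbonate group sits on C2, while C1 is a methylene end with no substituent. The two ends of one molecule can meet the two ends of the other in two ways. Both products, `COC(=O)O[C@H]1CN=C(C)C1` and `COC(=O)O[C@H]1CCN=C1C`, contain a five-membered ring.

The path called substituted carbon at unsubstituted carbon is drawn `C[C:4]#[N+:8][CH2-:9].COC(=O)O[CH:2]=[CH2:1]>>COC(=O)O[C@H:2]1[CH2:9][N:8]=[C:4](C)[CH2:1]1`. On it C4-C1 forms and C9-C2 forms. In its product the methyl-bearing C4 stands next to C1, and the carbonate-bearing C2 is bonded to C9. The path called substituted carbon at substituted carbon is drawn `C[C:4]#[N+:8][CH2-:9].COC(=O)O[CH:2]=[CH2:1]>>COC(=O)O[C@@H:2]1[C:4](C)=[N:8][CH2:9][CH2:1]1`. On it C4-C2 forms and C9-C1 forms. In its product the methyl-bearing C4 and the carbonate-bearing C2 are ring neighbours. On each path the double bond C1-C2 drops to a single bond, and the triple bond C4-N8 drops to a double bond.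

From the structures alone the forecaster reasoned that C4 would be the electrophilic end of the dipole and C9 the nucleophilic one, which is probably mistaken, as the nucleophilic end of such a nitrile ylide is usually the nitrile carbon, here C4. The forecaster thought that the oxygen on C2 would make C1 the nucleophilic carbon of the alkene. On these premises the forecaster expected that C1 would attack C4, and that charge building at C2 would be spread onto the oxygen. C9 should then close onto C2. The other pairing should ask C4 to engage the less nucleophilic C2 and should push positive character onto C1, where no oxygen could help. The forecaster argued that the methyl group and the carbonate group would also come together on adjacent carbons in the forming ring. The forecaster expected that the substituted carbon at unsubstituted carbon path would have the lower barrier. The same reasoning should give a gap between the two barriers, and the forecaster guessed a figure for it.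

Energies are given in electronic energy at ωB97M-V/def2-TZVP//B3LYP-D3(BJ)/def2-SVP in the gas phase and a barrier is counted from the separated molecules, unless something else is named. The blind forecast that the substituted carbon at unsubstituted carbon path would have the lower barrier does not hold: the barrier in electronic energy above the separated molecules at ωB97M-V/def2-TZVP//B3LYP-D3(BJ)/def2-SVP in the gas phase on the substituted carbon at unsubstituted carbon path, 6.0 kcal/mol, is higher than that on the substituted carbon at substituted carbon path, 4.9 kcal/mol. As for the size of the gap, the blind forecast of 2.5 kcal/mol for the gap by which the substituted carbon at unsubstituted carbon path would lie below the other, both barriers taken in electronic energy above the separated molecules at ωB97M-V/def2-TZVP//B3LYP-D3(BJ)/def2-SVP in the gas phase, came out 3.6 kcal/mol too large.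

The substituted carbon at substituted carbon path is favoured over the substituted carbon at unsubstituted carbon path, of the paths computed. Put as a single gap, the barrier in electronic energy above the separated molecules at ωB97M-V/def2-TZVP//B3LYP-D3(BJ)/def2-SVP in the gas phase of the substituted carbon at unsubstituted carbon path lies 1.1 kcal/mol above that of the substituted carbon at substituted carbon path.

What do the two saddle points look like? The saddle point of one path has 2.41 Å for C4-C1 and 2.49 Å for C9-C2 at the transition state of the substituted carbon at unsubstituted carbon path. The other saddle point has 2.40 Å for C4-C2 and 2.49 Å for C9-C1 at the transition state of the substituted carbon at substituted carbon path. Read bond by bond, C9-C2 at the transition state of the substituted carbon at unsubstituted carbon path, 2.49 Å, is longer than C4-C1, 2.41 Å. In the same way, C9-C1 at the transition state of the substituted carbon at substituted carbon path, 2.49 Å, is longer than C4-C2, 2.40 Å.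

How far have the bonds come? The bond orders are of Wiberg's kind, in the IAO basis, at B3LYP-D3(BJ)/def2-SVP. On that measure, at the transition state of the substituted carbon at unsubstituted carbon path, C4-C1 and C9-C2 are about equally far along. At the transition state of the substituted carbon at substituted carbon path, C9-C1 and C4-C2 are about equally far along. The transition state is early in both paths. Side by side, the two paths are about the same in the mean share of their change in bond order that the two forming bonds have made and the synchronicity, all at the transition state.

The products come next. The reaction energy in electronic energy between the separate, relaxed molecules of the two sides at ωB97M-V/def2-TZVP//B3LYP-D3(BJ)/def2-SVP in the gas phase on the substituted carbon at substituted carbon path, -78.6 kcal/mol, is higher than that on the substituted carbon at unsubstituted carbon path, -80.5 kcal/mol.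

A last comparison uses the method of the geometry optimisation: the barrier in electronic energy above the separated molecules at B3LYP-D3(BJ)/def2-SVP in the gas phase on the substituted carbon at substituted carbon path, 1.8 kcal/mol, is lower than that on the substituted carbon at unsubstituted carbon path, 3.2 kcal/mol.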